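`C[S:6]CCc1ccco1.C[C:9](=[O:3])[O:8][OH:7]`

Let us start with what sits around the reacting atoms on the board. The sulfur S6 carries a methyl group and a chain of two methylene carbons, and its partner is a peracid in which C9 bears a methyl group, the carbonyl oxygen O3 and the peroxide oxygen O8, with O7 on O8 and H7 on O7. The furan ring at the end of the chain is a ring of five atoms, one of them oxygen, and it joins the chain at a carbon beside that oxygen. Here is the whole step as we have drawn it: `C[S:6]CCc1ccco1.C[C:9](=[O:3])[O:8][OH:7]>>C[S@:6](CCc1ccco1)=[O:7].C[C:9]([OH:3])=[O:8]`.

On the right-hand side S6 carries O7, and O3 carries the former H7. C9 keeps O3, O8 and its methyl group. Reading the two sides against each other, S6-O7 forms and H7-O3 forms, while O7-H7 and O7-O8 break.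

As drawn, from left to right, this step is an oxidation of a sulfide or thiophene at sulfur by a peracid. The barrier is computed for the neutral sulfide and the neutral peracid in the gas phase, so it gives no rate, and this step alone does not show how a sulfide compares with its sulfoxide.

From these structures one would expect the lone pair on S6 to attack O7 while O7-O8 breaks. One would also expect H7 to pass to O3, with the leaving fragment departing as the neutral acid. The forecaster reasoned that the sulfur would act as a soft and polarizable nucleophile, and it expected an easy climb above the complex. The forecaster judged that the furan ring would have little effect on the sulfur. The forecaster pictured the sulfur attacking along the peroxide axis, and it concluded that S6-O7 and O7-O8 would change together. The forecaster argued that a strongly exothermic step with an easy climb should have an early transition state. The forecaster inferred that the path would run in one stage with no intermediate.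

For every number we now write up, energies are given in electronic energy at B3LYP-D3(BJ)/def2-SVP in the gas phase and a barrier is counted from the complex of the two partners, unless something else is named. The bond orders are of Wiberg's kind, in the IAO basis.

Now we walk the path from the reactant end, with our eyes on S6-O7 and O7-O8. At 4% of the stretch of the path in which the bonds change, the electronic energy at B3LYP-D3(BJ)/def2-SVP in the gas phase is 6.0 kcal/mol above the complex of the two partners, with S6-O7 at 2.48 Å (bond order 0.11), H7-O3 at 1.78 Å (0.09), O7-H7 at 0.99 Å (0.75), O7-O8 at 1.51 Å (0.86).

Where along this stretch does the transition state lie? 39% of the stretch of the path in which the bonds change lies before the transition state. The blind forecast that the transition state would be early holds: the four forming and breaking bonds have made 27% of their change in bond order at the transition state, on average: by that measure (under 40% early, over 60% late) it is early; where it lies on the way, in per cent of the stretch, is another measure.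

How high is that transition state? We get a barrier of 19.3 kcal/mol above the complex of the two partners, in electronic energy at ωB97M-V/def2-TZVP//B3LYP-D3(BJ)/def2-SVP in the gas phase. Beside that stands a barrier of 11.4 kcal/mol above the complex of the two partners, in electronic energy at B3LYP-D3(BJ)/def2-SVP in the gas phase. The blind forecast of 13.0 kcal/mol for the barrier in electronic energy above the complex of the two partners at B3LYP-D3(BJ)/def2-SVP in the gas phase turned out 1.6 kcal/mol too high, which counts as a hit.

Do the bonds change together or one after the other? Along the path S6-O7 changes before O7-H7. Along the path O7-H7 lags behind O7-O8.

And what of H7 between its two oxygens? Along the path H7-O3 and O7-H7 change together. For S6-O7 against O7-O8, the blind forecast that the two bonds would change together along the path is left without a verdict here. On the shape of the path, the forecast that the path would run in one stage holds: along the path the bonds change in one stage.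

We move our eyes to H7, between O7 and O3. At 99% of the stretch of the path in which the bonds change, the electronic energy at B3LYP-D3(BJ)/def2-SVP in the gas phase is 16.2 kcal/mol below the complex of the two partners, with S6-O7 at 1.63 Å (bond order 1.05), H7-O3 at 1.10 Å (0.61), O7-H7 at 1.47 Å (0.24), O7-O8 at 2.31 Å (0.03).

From the point at 99% of that stretch the energy has 27.7 kcal/mol yet to fall to the minimum at the product end of the path. The calculation gives a -43.9 kcal/mol reaction energy between the minima at the two ends of the path, in electronic energy at B3LYP-D3(BJ)/def2-SVP in the gas phase. The def2-SVP basis is too small for the bonds of oxidised sulfur. For steps of this kind the more reliable ωB97M-V/def2-TZVP puts the reaction energy about 10 kcal/mol lower than B3LYP-D3(BJ)/def2-SVP does, which would make it about -54 kcal/mol for this step.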